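In `C[C@@H:2]1[C:9](=[O:7])[CH2:6][CH:4]=[C:3]1c1ccccc1>>C/[CH:2]=[C:3](/c1ccccc1)[CH:4]=[CH2:6].[C-:9]#[O+:7]`, which bonds have to be made and which have to be broken?

C2-C9 and C6-C9 are the two bonds that break, and they are the two bonds that hold C9 in the ring. The making happens between atoms already bonded to each other: C2-C3, C4-C6 and C9-O7.

The step drawn here, read from left to right, is a cheletropic loss of carbon monoxide from a cyclic ketone to a diene.

Let us start with the reactant, `C[C@@H:2]1[C:9](=[O:7])[CH2:6][CH:4]=[C:3]1c1ccccc1`, and walk around it slowly. It holds a ring of five atoms, which run C2, C9, C6, C4, C3 and close back onto C2. C9 is the carbonyl carbon: it is double-bonded to O7, bears no hydrogen, and has C2 and C6 as its ring neighbours. C2 bears a methyl group and one hydrogen, and it is a stereocentre as drawn. C6 is a methylene group with two hydrogens. C4 bears one hydrogen, C3 bears the phenyl group, and these two atoms share the double bond of the ring, C3-C4.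

Now take the ring apart. C9 and O7 depart as carbon monoxide, `[C-:9]#[O+:7]`, where C9 bears only O7 and C9-O7 is drawn as a triple bond. What remains is the open chain `[CH2:6]=[CH:4]/[C:3](=[CH:2]\C)c1ccccc1`. In it, C2-C3 rises to a double bond, C4-C6 rises to a double bond, and C3-C4 drops to a single bond. C2 keeps its methyl group and its hydrogen but is a stereocentre no more, C3 keeps the phenyl group, and C6 is a methylene end.

Electronic energies in the gas phase, barriers from the reactant at its lowest located minimum; both levels on geometries from B3LYP-D3(BJ)/def2-SVP.

57.9 kcal/mol at B3LYP-D3(BJ)/def2-SVP, 60.2 kcal/mol at ωB97M-V/def2-TZVP: this step's barrier moves by +2.3 kcal/mol between the two.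

For that change the class's median is +2.5 kcal/mol over 378 steps computed alike; eight of ten lie between +1.2 kcal/mol and +3.4 kcal/mol; this step lies inside that span.

The barrier at B3LYP-D3(BJ)/def2-SVP with the class's median added came within 1.3 kcal/mol of the barrier at ωB97M-V/def2-TZVP in eight of ten or more of these steps: allow for as much on a next step of the class.

Held against this step: the sum, 60.4 kcal/mol, lies 0.2 kcal/mol from the barrier at ωB97M-V/def2-TZVP, 60.2 kcal/mol: inside the allowance.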